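Look first at what sits on the reacting atoms. In `CC(=O)[N-:7][N+:4](C)=[CH2:3]` the end atom C3 is a methylene carbon with nothing else on it, the middle atom N4 carries a methyl group and the formal positive charge, and N7 carries the formal negative charge and an acetyl group. In `OC[C:2]#[CH:1]` the carbon C1 bears only a hydrogen, while C2 bears the hydroxymethyl group. Which bonds must change? C3-C1 forms and N7-C2 forms, and the ring of `CC(=O)N1C(CO)=CCN1C` has five members.

How high would you put the climb from the drawings alone? The forecaster reasoned that the acetyl group calms the three-atom partner. It thought that the alkyne has no group that helps it along, so the orbital match should be only fair. An alkyne was also expected to be the stiffer partner, which should add something to the climb. For the reaction energy the forecaster argued that two pi bonds are traded for two sigma bonds. It assumed that the conjugation of the acetyl group with N7 largely stays, so the product should lie a long way below the reactants.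

Now we need a convention: the level is ωB97M-V/def2-TZVP//B3LYP-D3(BJ)/def2-SVP in the gas phase and the energies are given in electronic energy, unless something else is named; a barrier is counted from the separated molecules. For this saddle point the calculation finds a 9.2 kcal/mol barrier in electronic energy above the separated molecules at ωB97M-V/def2-TZVP//B3LYP-D3(BJ)/def2-SVP in the gas phase. On the height of the climb: the blind forecast of 15.0 kcal/mol for the barrier in electronic energy above the separated molecules at ωB97M-V/def2-TZVP//B3LYP-D3(BJ)/def2-SVP in the gas phase was 5.8 kcal/mol too high. Across the whole step you get a reaction energy in electronic energy between the separate, relaxed molecules of the two sides at ωB97M-V/def2-TZVP//B3LYP-D3(BJ)/def2-SVP in the gas phase that comes to -68.9 kcal/mol. The blind forecast of -44.0 kcal/mol for the reaction energy in electronic energy between the separate, relaxed molecules of the two sides at ωB97M-V/def2-TZVP//B3LYP-D3(BJ)/def2-SVP in the gas phase was 24.9 kcal/mol too high.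

From where else can you count? The two partners form a complex on their way to the saddle point, and counting from it yields a 7.0 kcal/mol barrier in electronic energy above the complex of the two partners at ωB97M-V/def2-TZVP//B3LYP-D3(BJ)/def2-SVP in the gas phase. At the level of the geometry itself, counted from the complex of the two partners the barrier in electronic energy at B3LYP-D3(BJ)/def2-SVP in the gas phase is 2.1 kcal/mol higher than counted from the separated molecules. Keep basis-set superposition in mind: with a double-zeta basis, partners that sit close use each other's basis functions, so the complex and the saddle point both come out a few kcal/mol too low relative to the separated molecules.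

What do other levels make of the same geometries? Side by side, with the saddle point and the minima on both sides kept as optimised at B3LYP-D3(BJ)/def2-SVP, the barrier in electronic energy above the separated molecules in the gas phase comes to 3.0 kcal/mol at B3LYP-D3(BJ)/def2-SVP, 7.5 kcal/mol at B3LYP-D3(BJ)/def2-TZVP, 10.1 kcal/mol at M06-2X/def2-TZVP, 9.3 kcal/mol at ωB97X-D/6-311+G(d,p) and 9.2 kcal/mol at ωB97M-V/def2-TZVP. As a shift, set against B3LYP-D3(BJ)/def2-SVP, B3LYP-D3(BJ)/def2-TZVP//B3LYP-D3(BJ)/def2-SVP raises the barrier, counted from the separated molecules, by 4.5 kcal/mol, both in electronic energy in the gas phase. For the next functional, set against B3LYP-D3(BJ)/def2-SVP, M06-2X/def2-TZVP//B3LYP-D3(BJ)/def2-SVP raises the barrier, counted from the separated molecules, by 7.1 kcal/mol, both in electronic energy in the gas phase. Then, set against B3LYP-D3(BJ)/def2-SVP, ωB97X-D/6-311+G(d,p)//B3LYP-D3(BJ)/def2-SVP raises the barrier, counted from the separated molecules, by 6.3 kcal/mol, both in electronic energy in the gas phase.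

And a medium around the molecules? For acetonitrile, going from the gas phase to a conductor-like polarizable continuum model of acetonitrile at B3LYP-D3(BJ)/def2-SVP, in electronic energy, raises the barrier, counted from the separated molecules, by 1.3 kcal/mol, whereas going from the gas phase to the SMD (solvation model based on density) continuum model of acetonitrile at B3LYP-D3(BJ)/def2-SVP, in electronic energy, moves the barrier, counted from the separated molecules, by 0.1 kcal/mol, which counts as about the same. For toluene, going from the gas phase to a conductor-like polarizable continuum model of toluene at B3LYP-D3(BJ)/def2-SVP, in electronic energy, moves the barrier, counted from the separated molecules, by 0.9 kcal/mol, which counts as about the same, and going from the gas phase to the SMD (solvation model based on density) continuum model of toluene at B3LYP-D3(BJ)/def2-SVP, in electronic energy, moves the barrier, counted from the separated molecules, by 0.4 kcal/mol, which counts as about the same.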